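`CC(N)[N+:8](C)([O-:2])[C:5](C)(C)C`

Bonds in play: C5-O2 forms and C5-N8 breaks, and nothing else on the skeleton is touched. The reactant is `CC(N)[N+:8](C)([O-:2])[C:5](C)(C)C`. N8 carries a formal positive charge and four substituents: a methyl group, the carbon of the aminoethyl group, the oxide oxygen O2 with its formal negative charge, and C5, the central carbon of the tert-butyl group. The product is `CC(N)[N:8](C)[O:2][C:5](C)(C)C`. There N8 is neutral with three substituents, and O2 sits between N8 and C5. So the tert-butyl group leaves nitrogen and lands on the neighbouring oxygen, while the link between N8 and O2 is drawn single on both sides. The formal charges on N8 and O2 are gone in the product. The whole thing written out: `CC(N)[N+:8](C)([O-:2])[C:5](C)(C)C>>CC(N)[N:8](C)[O:2][C:5](C)(C)C`.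

Note to self on how the energies were obtained. The saddle point and the minima on both sides were optimised at B3LYP-D3(BJ)/def2-SVP in the gas phase. Every other level below is a single point on those same structures.

Questions to keep in mind. How high is the climb for moving a tert-butyl group from N8 to O2? How far does that number depend on the level named with it? What does losing the two formal charges return in energy?

Convention: unless something else is named, an energy here is an electronic energy at B3LYP-D3(BJ)/def2-SVP in the gas phase, and a barrier is counted from the minimum at the reactant end of the path.

Starting with the geometry's own level, the saddle point comes with a barrier of 50.9 kcal/mol in electronic energy above the minimum at the reactant end of the path at B3LYP-D3(BJ)/def2-SVP in the gas phase. For the two ends, the same level yields a -22.5 kcal/mol reaction energy in electronic energy between the minima at the two ends of the path at B3LYP-D3(BJ)/def2-SVP in the gas phase.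

Next level, by name. The single points here deliver a barrier of 56.6 kcal/mol in electronic energy above the minimum at the reactant end of the path at M06-2X/def2-TZVP//B3LYP-D3(BJ)/def2-SVP in the gas phase. As for the shift, set against B3LYP-D3(BJ)/def2-SVP, M06-2X/def2-TZVP//B3LYP-D3(BJ)/def2-SVP raises the barrier, counted from the minimum at the reactant end of the path, by 5.8 kcal/mol, both in electronic energy in the gas phase. The two minima are separated by a -21.1 kcal/mol reaction energy in electronic energy between the minima at the two ends of the path at M06-2X/def2-TZVP//B3LYP-D3(BJ)/def2-SVP in the gas phase.

Third level. On the same structures the calculation finds a barrier of 53.1 kcal/mol in electronic energy above the minimum at the reactant end of the path at ωB97M-V/def2-TZVP//B3LYP-D3(BJ)/def2-SVP in the gas phase. Here, set against B3LYP-D3(BJ)/def2-SVP, ωB97M-V/def2-TZVP//B3LYP-D3(BJ)/def2-SVP raises the barrier, counted from the minimum at the reactant end of the path, by 2.2 kcal/mol, both in electronic energy in the gas phase. For reactant and product this level has a -21.6 kcal/mol reaction energy in electronic energy between the minima at the two ends of the path at ωB97M-V/def2-TZVP//B3LYP-D3(BJ)/def2-SVP in the gas phase.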